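`CC(=O)[C:2]#[N+:3][N-:4]C.CS[C:5]#[CH:8]`

The ring in which the bonds change has five atoms: C2, N3 and N4 from one partner, C5 and C8 from the other. The step as drawn is `CC(=O)[C:2]#[N+:3][N-:4]C.CS[C:5]#[CH:8]>>CS[c:5]1[n:4](C)[n:3][c:2](C(C)=O)[cH:8]1`. As drawn, from left to right, this step is a 1,3-dipolar cycloaddition of a nitrile imine to an alkyne. In `C[N-:4][N+:3]#[C:2]C(C)=O` an open chain of three atoms carries the change: C2 bears the acetyl group and is drawn with a triple bond to N3, N3 holds the formal positive charge, and N4 holds the formal negative charge and a methyl group. In `[CH:8]#[C:5]SC` C5 bears the methylthio group, C8 bears a hydrogen, and C8-C5 is drawn as a triple bond. Neither partner contains a ring as drawn. The two ends of the chain, C2 and N4, are the atoms that find new partners: C2 is joined to C8 and N4 to C5. These two new bonds, C2-C8 and N4-C5, close the ring of `CS[c:5]1[cH:8][c:2](C(C)=O)[n:3][n:4]1C`. In that structure the methylthio group stands on C5, bonded directly to the methylated N4, while the acetyl group stays on C2 and the hydrogen on C8; N3 carries no substituent. The drawing fixes which atoms end up bonded; it leaves the course of the path open.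

Unless something else is named, an energy here is an electronic energy at B3LYP-D3(BJ)/def2-SVP in the gas phase and a barrier is counted from the complex of the two partners. Bond orders are Wiberg bond orders in the IAO basis and charges are IAO charges. Where does the transition state lie? The transition state comes at 13% of the stretch of the path in which the bonds change. The atoms to look at there are C2 and C8 on one side, N4 and C5 on the other. In the calculation, once 13% of the stretch of the path in which the bonds change lies behind, the electronic energy at B3LYP-D3(BJ)/def2-SVP in the gas phase has come to 6.8 kcal/mol above the complex of the two partners; C2-C8 measures 2.23 Å (bond order 0.21), N4-C5 measures 2.70 Å (0.09). How high is the barrier? The calculation puts the climb at a 6.8 kcal/mol barrier at B3LYP-D3(BJ)/def2-SVP in the gas phase, in electronic energy, above the complex of the two partners. Beside it stands a 9.8 kcal/mol barrier at ωB97M-V/def2-TZVP//B3LYP-D3(BJ)/def2-SVP in the gas phase, in electronic energy, above the complex of the two partners. How much of the change in the two forming bonds has happened at the transition state? The two forming bonds have made 12% of their change in bond order at the transition state, on average: by that measure (under 40% early, over 60% late) it is early; where it lies on the way, in per cent of the stretch, is another measure.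

Do C2-C8 and N4-C5 form together, or one after the other? Along the path N4-C5 lags behind C2-C8. C2-C8 reaches half of its change at 33% of the stretch of the path in which the bonds change, and N4-C5 reaches half of its change at 64% of that stretch. The path has a single stage.

Attention returns to C2-C8 and N4-C5. In the calculation, once 99% of the stretch of the path in which the bonds change lies behind, the electronic energy at B3LYP-D3(BJ)/def2-SVP in the gas phase has come to 83.4 kcal/mol below the complex of the two partners; C2-C8 measures 1.43 Å (bond order 1.24), N4-C5 measures 1.50 Å (1.13). At 99% of that stretch the path is not yet at its end: the energy there lies 24.0 kcal/mol above the minimum at the product end of the path. The step carries a reaction energy of -107.4 kcal/mol at B3LYP-D3(BJ)/def2-SVP in the gas phase, in electronic energy, between the minima at the two ends of the path.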